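In `C[O:9][C:5](=O)C[N:2]=[C:1](C)C` the carbon C5 belongs to a methyl ester: it carries a carbonyl oxygen, the methoxy oxygen O9 and a methylene group. That methylene group leads on to the nitrogen N2, which is doubly bonded to C1, and C1 carries two methyl groups. So N2 stands two bonds away from C5, with one carbon between them.

What has to change to reach `C[O:9][C:1](C)(C)[N:2]1C[C:5]1=O`? The bond C5-N2 forms, and with the methylene carbon it closes a ring of three atoms that keeps the carbonyl group on C5. The bond C5-O9 breaks. The bond C1-O9 forms, so the methoxy group ends up on the carbon that bears the two methyl groups. The bond C1-N2 drops to a single bond. The whole step reads `C[O:9][C:5](=O)C[N:2]=[C:1](C)C>>C[O:9][C:1](C)(C)[N:2]1C[C:5]1=O`.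

Which atoms take part at the saddle point? They are C5, N2, C1 and O9, and there the reacting atoms form a ring of four atoms. The saddle point and the minima on both sides of it were optimised at B3LYP-D3(BJ)/def2-SVP in the gas phase; every other level is a single point on those geometries.

How high is the climb, and how does the number move from one level to the next? A convention comes before any energy: energies are given in electronic energy at B3LYP-D3(BJ)/def2-SVP in the gas phase, unless something else is named, and a barrier is counted from the minimum at the reactant end of the path. For the geometry's own level the calculation gives a barrier of 70.6 kcal/mol in electronic energy above the minimum at the reactant end of the path at B3LYP-D3(BJ)/def2-SVP in the gas phase.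

What do the other levels give for the same climb? The calculation gives a barrier of 72.9 kcal/mol in electronic energy above the minimum at the reactant end of the path at B3LYP/def2-SVP//B3LYP-D3(BJ)/def2-SVP in the gas phase. Next comes a barrier of 71.2 kcal/mol in electronic energy above the minimum at the reactant end of the path at M06-2X/def2-TZVP//B3LYP-D3(BJ)/def2-SVP in the gas phase. Then the calculation gives a barrier of 69.7 kcal/mol in electronic energy above the minimum at the reactant end of the path at ωB97M-V/def2-TZVP//B3LYP-D3(BJ)/def2-SVP in the gas phase.

Where does the product end lie? The calculation gives a reaction energy in electronic energy between the minima at the two ends of the path at B3LYP-D3(BJ)/def2-SVP in the gas phase that comes to 32.4 kcal/mol. Beside it stands a reaction energy in electronic energy between the minima at the two ends of the path at B3LYP/def2-SVP//B3LYP-D3(BJ)/def2-SVP in the gas phase that comes to 34.1 kcal/mol. Next the calculation gives a reaction energy in electronic energy between the minima at the two ends of the path at M06-2X/def2-TZVP//B3LYP-D3(BJ)/def2-SVP in the gas phase that comes to 30.2 kcal/mol. Then comes a reaction energy in electronic energy between the minima at the two ends of the path at ωB97M-V/def2-TZVP//B3LYP-D3(BJ)/def2-SVP in the gas phase that comes to 32.6 kcal/mol.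

How does each barrier stand against that of the geometry's own level? Set against B3LYP-D3(BJ)/def2-SVP, B3LYP/def2-SVP//B3LYP-D3(BJ)/def2-SVP raises the barrier, counted from the minimum at the reactant end of the path, by 2.3 kcal/mol, both in electronic energy in the gas phase. Set against B3LYP-D3(BJ)/def2-SVP, M06-2X/def2-TZVP//B3LYP-D3(BJ)/def2-SVP moves the barrier, counted from the minimum at the reactant end of the path, by 0.6 kcal/mol, which counts as about the same, both in electronic energy in the gas phase. Set against B3LYP-D3(BJ)/def2-SVP, ωB97M-V/def2-TZVP//B3LYP-D3(BJ)/def2-SVP moves the barrier, counted from the minimum at the reactant end of the path, by 0.9 kcal/mol, which counts as about the same, both in electronic energy in the gas phase.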